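Begin at the reactant end of the path, before any bond has started to change: which atoms are on hand, and how are they joined? The step as drawn is `C[BH-:5](C)[O+:2]=[CH:9]Cc1ccoc1>>C[B:5](C)[O:2][CH2:9]Cc1ccoc1`. The step drawn here, read from left to right, is a hydride shift from boron to carbon in the Lewis adduct of a borane and a carbonyl compound.

What is the reactant? It is one molecule, neutral overall, with a formal charge on each of two neighbouring atoms. B5 carries the minus charge and O2 the plus charge. B5 has four bonds: to two methyl groups, to H5 and to O2. O2 is joined to B5 by a single bond and to C9 by a double bond.

What sits on the carbon end? C9 carries a hydrogen atom of its own, which bears no label, and a methylene group. This makes C9 the carbonyl carbon of an aldehyde. The methylene group ends at a furan ring, five atoms around, four carbons and one oxygen. The ring carbon that bears the methylene group has no bond to the ring oxygen.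

Which bonds change? H5-C9 forms and B5-H5 breaks, so H5 passes from boron to carbon. The two atoms are linked through O2, and C9-O2 drops to a single bond. B5-O2 is drawn as a single bond on both sides of the arrow.

What stays as it is? The two methyl groups stay on B5. The methylene group stays on C9, and the furan ring is drawn the same at both ends of the step.

What stands at the product end? Again it is one molecule, now with no formal charges at all. B5 has three bonds: to the two methyl groups and to O2. O2 has two single bonds, one to B5 and one to C9. C9 carries the former H5, its unnamed hydrogen atom and the neighbouring methylene group, so it is a methylene carbon itself. A chain of two methylene groups now runs from O2 to the furan ring.

Counted from the minimum at the reactant end of the path, the energies are electronic, at B3LYP-D3(BJ)/def2-SVP in the gas phase; how far a bond has come is measured by the share made of its change in Wiberg bond order from end to end of the path. 10.9 kcal/mol up to the saddle point, -46.4 kcal/mol from end to end of the path. The saddle point has H5-C9 at 1.93 Å (bond order 0.10) and B5-H5 at 1.25 Å (bond order 0.80). At the saddle point the two forming and breaking bonds have come 13% of their way on the mean; its class, 85 steps computed alike, has a median of 10%, with eight of ten from 4% to 14%: this step lies at the upper edge of that span, within a point of its end. Of these steps the half with a reaction energy of -37.5 kcal/mol or under has its saddle points at a median of 12%, the other half at 10%: 2 points apart, the more downhill half the further along, but step by step the tie is weak (a correlation of -0.16 between reaction energy and progress; short of -0.50): in this class the two halves do not part clearly; this step is of the more downhill half. Beside two other classes computed alike, from the most downhill on, each with its median reaction energy and the median of how far the bonds have come at its saddle points: this step's own class, 85 steps: -37.5 kcal/mol, 10%; 371 steps of the kind a [2+2] cycloaddition of a ketene with a carbonyl compound to a beta-lactone: -30.4 kcal/mol, 34%; 70 steps of the kind a 1,5-electrocyclisation of a vinyldiazo compound to a 3H-pyrazole: -2.4 kcal/mol, 41%. A next step of this step's class has 6 points to allow for around the class's median: eight of ten or more of its steps keep within that. At the more reliable ωB97M-V/def2-TZVP the median reaction energy for the 1,5-electrocyclisation of a vinyldiazo compound to a 3H-pyrazole would be about -9 kcal/mol in place of -2.4 kcal/mol.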